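In `C[C:4](=[O:3])[CH:8]=[C:9]=[O:6].c1coc([C:10]#[CH:5])c1>>C[c:4]1[o:3][cH:5][c:10](-c2ccco2)[c:9](=[O:6])[cH:8]1`, two bonds have to be made, O3-C5 and C9-C10, and no bond has to be broken outright. The step drawn here, read from left to right, is a [4+2] cycloaddition of an alpha-oxoketene with an alkyne to a 4H-pyran-4-one. What is the alpha-oxoketene made of? Start at C4: it carries a methyl group, a double bond to O3 and a single bond to C8. C8 bears one hydrogen and a double bond to C9, and C9 has a further double bond to O6. You can read off a chain of four atoms, O3, C4, C8 and C9, and its two ends are the atoms that take up the new bonds. And the alkyne? C5 and C10 are joined by a triple bond; C5 bears one hydrogen, and C10 bears a furan ring, attached through the ring carbon next to the ring oxygen. The furan ring is drawn the same on both sides of the arrow. Which end of the alkyne goes where? O3 meets C5, the end with the hydrogen, and C9 meets C10, the end with the furan ring. Now the remaining bonds: O3-C4 drops to a single bond, C8-C9 drops to a single bond, C4-C8 rises to a double bond, and C5-C10 goes from a triple to a double bond. O6 is drawn doubly bonded to C9 on both sides of the arrow. What is new in the product? A six-membered ring closes through O3, C4, C8, C9, C10 and C5, with O3 as the ring oxygen and O6 as a carbonyl oxygen outside the ring; C10 now has C9 as a neighbour, and C5 now has O3. Barriers from the separated molecules, in electronic energy, in the gas phase, on geometries optimised at B3LYP-D3(BJ)/def2-SVP. This step's barrier reads 16.3 kcal/mol at B3LYP-D3(BJ)/def2-SVP and 20.3 kcal/mol at B3LYP-D3(BJ)/def2-TZVP, a move by +4.0 kcal/mol. Of its class 127 steps are computed alike: for them that move has a median of +3.4 kcal/mol, and eight of ten lie between +2.9 kcal/mol and +4.1 kcal/mol: this step lies inside that span. For a next step of this class computed alike: add the class's median to the barrier at B3LYP-D3(BJ)/def2-SVP and allow for 0.7 kcal/mol: in eight of ten or more of these steps the sum lay that near the barrier at B3LYP-D3(BJ)/def2-TZVP. For this step the sum is 19.7 kcal/mol and the barrier at B3LYP-D3(BJ)/def2-TZVP 20.3 kcal/mol: 0.6 kcal/mol apart, within the allowance; with nothing added the two barriers lie 4.0 kcal/mol apart; this step is itself among the 127 steps counted.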